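In `N#Cc1cccc([C:1]2=[CH:3][CH2:9][S:2](=O)(=O)[CH2:4][CH:5]=[CH:8]2)c1` the sulfur S2 carries two oxygens and stands between two methylene carbons, C9 and C4. C9 is bonded to C3, and C4 is bonded to C5. C3, C5 and C8 each carry one hydrogen, while C1 carries the aryl group, a benzene ring with a cyano group meta to the point of attachment. The reaction as drawn is `N#Cc1cccc([C:1]2=[CH:3][CH2:9][S:2](=O)(=O)[CH2:4][CH:5]=[CH:8]2)c1>>N#Cc1cccc(/[C:1]([CH:3]=[CH2:9])=[CH:8]/[CH:5]=[CH2:4])c1.O=[S:2]=O`. As drawn, from left to right, this step is a cheletropic loss of sulfur dioxide from a 2,7-dihydrothiepine 1,1-dioxide to a hexa-1,3,5-triene whose middle double bond is cis along the chain.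

The reactant has a seven-membered ring, in which the carbon chain C9, C3, C1, C8, C5, C4 is closed by S2 and holds double bonds at C3-C1 and C8-C5. Two bonds break, C9-S2 and C4-S2, and these are the two bonds from sulfur to carbon. S2 leaves the ring with both of its oxygens as sulfur dioxide, `O=S=O`. C3-C1 drops to a single bond, and so does C8-C5. C9-C3, C1-C8 and C5-C4 each rise to a double bond. The organic product, `[CH2:4]=[CH:5]/[CH:8]=[C:1](\[CH:3]=[CH2:9])c1cccc(C#N)c1`, is an open chain with three double bonds, and C9 and C4 are now its two methylene ends. C1 bears the aryl group and lies in the middle double bond.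

One level throughout, B3LYP-D3(BJ)/def2-SVP, gas phase, geometries and harmonic frequencies included; in this class one molecule passes through the saddle point; each barrier is taken from the reactant at its lowest located minimum. To the electronic barrier is added the change in zero-point energy, the energy that a molecule's vibrations keep even at absolute zero. In electronic energy the barrier is 20.2 kcal/mol, with zero-point energy 17.5 kcal/mol: this step's correction comes to -2.7 kcal/mol. Over 109 counted steps of the class: a median correction of -2.7 kcal/mol, -3.0 kcal/mol to -2.5 kcal/mol for four in five; this step's correction lies inside that range. The rule to carry over: electronic barrier less 2.7 kcal/mol gives the barrier with zero-point energy, within 0.3 kcal/mol for at least four in five counted steps. On this step the rule predicts 17.5 kcal/mol, the calculation finds 17.5 kcal/mol, 0.0 kcal/mol away, inside the margin. B3LYP-D3(BJ)/def2-SVP puts this step's electronic barrier too low: on the same geometries ωB97M-V/def2-TZVP gives 37.3 kcal/mol.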